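`CO[C:8]1=[C:9](F)[CH2:1][S:7](=O)(=O)[CH2:6]1>>CO[C:8]([C:9](F)=[CH2:1])=[CH2:6].O=[S:7]=O`

`CO[C:8]1=[C:9](C2CCC2)[CH2:1][S:7](=O)(=O)[CH2:6]1>>CO[C:8]([C:9](C1CCC1)=[CH2:1])=[CH2:6].O=[S:7]=O`

The two reactions shown share their class: either one, taken from left to right as drawn, is a cheletropic loss of sulfur dioxide from a 3-sulfolene to a diene.

Both the fluoro member and the cyclobutyl member start from one molecule with a five-membered ring, made up of C1, S7, C6, C8 and C9, and both end as two separate molecules. On the left-hand side, S7 is a sulfone sulfur with two oxygens, held in the ring through C1 and C6, and C8 carries a methoxy group and a double bond to C9. On the right-hand side stand an open-chain diene and sulfur dioxide. In both reactions the bonds C1-S7 and C6-S7 are gone, and S7 with its two oxygens is now the sulfur dioxide. C1-C9 rises to a double bond, C8-C6 rises to a double bond, and C9-C8 drops to a single bond. The diene chain runs C1, C9, C8, C6, with methylene ends at C1 and C6. The changed group is the one on C9: fluorine in the fluoro member, a cyclobutyl ring in the cyclobutyl member. On the left-hand side, it sits on a ring carbon next to C1, whose bond to S7 breaks. On the right-hand side, it sits on an inner carbon of the diene, between C1 and C8.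

The structures of reactants and products were optimised once, at B3LYP-D3(BJ)/def2-SVP, and both levels use them; which member has the lower, that is the more negative, reaction energy is said only for differences above 1.0 kcal/mol; gas phase and electronic energy are common to the four reaction energies; either member's reaction energy is a difference between the separate, relaxed molecules of the two sides: right-hand side less left-hand side.

At B3LYP-D3(BJ)/def2-SVP the fluoro member shows a reaction energy of -0.6 kcal/mol, the cyclobutyl member one of 5.6 kcal/mol: a difference of 6.2 kcal/mol, and the fluoro member lies lower.

The reaction energies at ωB97M-V/def2-TZVP are 9.5 kcal/mol (the fluoro member) and 14.7 kcal/mol (the cyclobutyl member); the difference comes to 5.2 kcal/mol, and the lower value belongs to the fluoro member.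

Run the cyclobutyl member's reaction forwards and the fluoro member's backwards, on paper: the energy of that exchange is the cyclobutyl member's reaction energy less the fluoro member's.

On going from B3LYP-D3(BJ)/def2-SVP to ωB97M-V/def2-TZVP the reaction energy of the fluoro member shifts by +10.1 kcal/mol, the one of the cyclobutyl member by +9.1 kcal/mol: the difference goes from +6.2 kcal/mol to +5.2 kcal/mol, a change of 1.0 kcal/mol.

From 293 reactions of this class 397 pairs were formed and counted: one reaction energy shifts by 9.1 kcal/mol and a pair's difference by 0.7 kcal/mol (median sizes); in eight pairs out of ten the difference changes by 1.5 kcal/mol at most; a lower member can be named at B3LYP-D3(BJ)/def2-SVP in 300 pairs: at ωB97M-V/def2-TZVP the same member is lower in 269, the other in none, and the call is too close in 31; this pair is part of that count.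

Looking ahead to the next pair of this class, take the difference as it stands at B3LYP-D3(BJ)/def2-SVP and use that value at ωB97M-V/def2-TZVP: eight pairs out of ten stay within 1.5 kcal/mol; of the 300 ranked pairs the ranking survives in 269; the 0.7 kcal/mol of a difference compares with 9.1 kcal/mol for a reaction energy on its own: at least double; whether either level is right in itself, these counts do not say.

This pair: a change of 1.0 kcal/mol in the difference, within the 1.5 kcal/mol that covers eight pairs in ten; at B3LYP-D3(BJ)/def2-SVP as at ωB97M-V/def2-TZVP, the lower reaction energy belongs to the fluoro member.

How often such an estimate holds was counted on some computed cases of the class; for further cases it may hold less often.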